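What has to be known about this step, drawn as `c1c(OCc2nn3c([c:1]2[F:7])N(C(=O)C)CCC3)cccc1.c1cn[n-:2]c1>>c1c(OCc2nn3c([c:1]2-[n:2]2cccn2)N(CCC3)C(=O)C)cccc1.[F-:7]`? The forecaster judged C1 a poor electrophile on seeing it as the middle carbon of a pyrazole ring. The forecaster thought that such a position should normally be the ring's most electron-rich.

What help might the substituents give? It reasoned that the acetyl group could withdraw only some density through the amide nitrogen. The forecaster assumed that the phenoxymethyl group would add only a weak inductive pull.

What of the two partners? The pyrazolide was thought to be a stabilised anion of no special aggression. Fluoride should be a poor leaving group in the gas phase, and the forecaster reasoned that a strong carbon-fluorine bond would have to give way. The forecaster concluded that the barrier would be raised by all of this.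

What should the transition state look like? The forecaster reasoned that the ring would be a poor host for the incoming anion, so fluoride should begin to leave as the nitrogen arrives. C1-F7 was thought to be clearly stretched at the saddle point. C1-N2 should be fairly advanced there and should stay longer than in the product.

Each of these claims needs a number.

What happens here is an attack by an anionic nucleophile on an aromatic carbon that bears a halogen.

The source of both energies and geometries is a neural network potential named OrbMol v2.

Barriers count from the complex of both partners, as gas-phase free energy (low modes treated after Grimme, 1 atm and 298 K).

How high is the step? The climb comes out as a 30.7 kcal/mol barrier. The blind forecast of 32.0 kcal/mol for the barrier was 1.3 kcal/mol too high. A single conformer and arrangement of the partners was followed, and a lower one is not ruled out.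

What separates the two sides of the step? The calculation reports a -14.9 kcal/mol reaction energy from one end of the path to the other, with the products still together as one complex.

How far has each bond changed at the saddle point? Charges and Wiberg bond orders are those of GFN2-xTB. The computed structure has C1-N2 with a bond order of 0.42 at the saddle point beside C1-F7 with a bond order of 0.89.

What do the distances add to this? Take the new bond to nitrogen. The optimised structures give C1-N2 measuring 1.41 Å at the end of the path and a C1-N2 distance of 1.86 Å in the transition state. The guess of 1.75 Å for C1-N2 ended up 0.11 Å too short.

Then comes the bond to fluorine, which breaks. The computation yields a C1-F7 separation of 1.34 Å at the path's reactant end and a C1-F7 distance of 1.40 Å at the saddle. The guess of 1.80 Å for C1-F7 proved 0.40 Å too long. The potential aims to copy ωB97M-V/def2-TZVPD. A fit to DFT on like steps lowered the energy of the saddle point by three tenths of a kcal/mol.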